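Student: How far does the barrier of this step differ from one level of theory to the next?

Tutor: Let us begin with what sits on the reacting atoms in `Fc1ccc([N+:8]#[C-:5])cc1.Cl[c:1]1[n:10][n:6][c:4](Cl)[n:11][n:7]1>>Fc1ccc([N:8]=[C:5]2[C@@:1]3(Cl)[N:10]=[N:6][C@:4]2(Cl)[N:11]=[N:7]3)cc1`. On the left, C5 is the end carbon of the isocyanide. Its only neighbour is N8, and N8 carries a para-fluorophenyl ring. In the other molecule, C1 and C4 stand opposite each other in the ring, and each carries a chlorine atom. The ring nitrogens N7 and N10 flank C1, while N6 and N11 flank C4. Now read the right-hand side. C5 is bonded to both C1 and C4, so two bonds form, C5-C1 and C5-C4, and both end at one carbon. The product is drawn with C5-N8 as a double bond, with N6-N10 and N7-N11 as double bonds, and with C1-N7, C1-N10, N11-C4 and C4-N6 as single bonds. Both chlorine atoms stay where they were.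

As drawn, from left to right, this step is a [4+1] cycloaddition of an isocyanide to a 1,2,4,5-tetrazine.

The saddle point and the minima on both sides were optimised at B3LYP-D3(BJ)/def2-SVP in the gas phase. Each other level is a single-point calculation on those structures. That leaves two questions. How high is the barrier at the level of the structures themselves? And what does each other level give on them, and by how much does it differ?

Unless something else is named, an energy here is an electronic energy at B3LYP-D3(BJ)/def2-SVP in the gas phase and a barrier is counted from the separated molecules. For this step the calculation finds a barrier that comes to 9.7 kcal/mol above the separated molecules, in electronic energy at B3LYP-D3(BJ)/def2-SVP in the gas phase. The step as a whole comes with a -5.4 kcal/mol reaction energy between the separate, relaxed molecules of the two sides, in electronic energy at B3LYP-D3(BJ)/def2-SVP in the gas phase.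

Take B3LYP/def2-SVP next, which keeps the basis set of the structures. On those structures we get a barrier that comes to 15.5 kcal/mol above the separated molecules, in electronic energy at B3LYP/def2-SVP//B3LYP-D3(BJ)/def2-SVP in the gas phase. Beside it stands a 2.4 kcal/mol reaction energy between the separate, relaxed molecules of the two sides, in electronic energy at B3LYP/def2-SVP//B3LYP-D3(BJ)/def2-SVP in the gas phase. What is the shift? With B3LYP-D3(BJ)/def2-SVP as the reference, B3LYP/def2-SVP//B3LYP-D3(BJ)/def2-SVP gives a barrier, counted from the separated molecules, that is 5.8 kcal/mol higher, in electronic energy in the gas phase.

Two levels remain, and each brings a new functional and a new basis set. Start with M06-2X/def2-TZVP. Here the calculation yields a barrier that comes to 14.7 kcal/mol above the separated molecules, in electronic energy at M06-2X/def2-TZVP//B3LYP-D3(BJ)/def2-SVP in the gas phase. The two sides of the step are then linked by a -1.0 kcal/mol reaction energy between the separate, relaxed molecules of the two sides, in electronic energy at M06-2X/def2-TZVP//B3LYP-D3(BJ)/def2-SVP in the gas phase. Again we ask for the shift: with B3LYP-D3(BJ)/def2-SVP as the reference, M06-2X/def2-TZVP//B3LYP-D3(BJ)/def2-SVP gives a barrier, counted from the separated molecules, that is 5.0 kcal/mol higher, in electronic energy in the gas phase.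

The last set of single points gives a barrier that comes to 14.2 kcal/mol above the separated molecules, in electronic energy at ωB97M-V/def2-TZVP//B3LYP-D3(BJ)/def2-SVP in the gas phase. For the two sides we have a -5.4 kcal/mol reaction energy between the separate, relaxed molecules of the two sides, in electronic energy at ωB97M-V/def2-TZVP//B3LYP-D3(BJ)/def2-SVP in the gas phase. And the shift for this final level? With B3LYP-D3(BJ)/def2-SVP as the reference, ωB97M-V/def2-TZVP//B3LYP-D3(BJ)/def2-SVP gives a barrier, counted from the separated molecules, that is 4.5 kcal/mol higher, in electronic energy in the gas phase.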